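The forecaster had the drawn structures, the list of bonds that change, the level and the medium. It had no number from the calculation: no energy, no distance, no bond order.

What does the drawing offer? The reactant, `CCO[C@@]1(C)C[C@:4]2(C)[N:8]=[CH:6][C@H:2]1[N:3]=[N:7]2`, is built on a six-membered ring with one nitrogen in it. C2 and C4 face each other across that ring, and a bridge of two nitrogens joins them. N3 is bonded to C2, N7 is bonded to C4, and a double bond links N3 and N7. Within the ring, N8 is bonded to C4 and carries a double bond to C6, and C6 is bonded to C2. C4 bears a methyl group and C2 bears one hydrogen. The ring carbon next to C2 bears an ethoxy group and a methyl group.

What has to happen? Two bonds break, C4-N7 and N3-C2, and the bridge leaves as dinitrogen, `N#N`. The remaining ring is `CCO[C@]1(C)[CH:2]=[CH:6][N:8]=[C:4](C)C1`. In it C4-N8 rises to a double bond, C2-C6 rises to a double bond and C6-N8 drops to a single bond, while in the departing bridge N3-N7 rises to a triple bond.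

What should such a step look like? The forecaster reasoned that both breaking bonds would have to stretch before the nitrogen-nitrogen bond could tighten. It concluded that this stretching would set the height of the barrier. The forecaster thought that the ethoxy and methyl groups outside the reacting atoms would change that barrier little. The forecaster reasoned that density developing at either bridgehead would spread into the imine. It also reasoned that C4 would tolerate partial radical or cationic character better than C2. The forecaster expected C4-N7 to be the longer of the two bonds at the transition state. Both bonds should be strongly stretched there, and dinitrogen should still be unfinished. It pictured a transition state at a central position on the path.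

What is the balance of the whole step? Unless something else is named, an energy here is a free energy (harmonic, 1 M) at PBE0-D3(BJ)/def2-SVP on geometries from B3LYP-D3(BJ)/def2-SVP in the gas phase, and a barrier is counted from the reactant at its lowest located minimum. Between the two sides the calculation places a -38.7 kcal/mol reaction energy in free energy (harmonic, 1 M) between the separate, relaxed molecules of the two sides at PBE0-D3(BJ)/def2-SVP//B3LYP-D3(BJ)/def2-SVP in the gas phase.

How high is the pass on the way there? The barrier in free energy (harmonic, 1 M) above the reactant at its lowest located minimum in the gas phase, always with the saddle point and the minima on both sides as optimised at B3LYP-D3(BJ)/def2-SVP, comes to 4.6 kcal/mol at B3LYP-D3(BJ)/def2-SVP, 4.4 kcal/mol at B3LYP-D3(BJ)/6-31G(d), 3.3 kcal/mol at B3LYP-D3(BJ)/def2-TZVP, 6.5 kcal/mol at M06-2X/def2-TZVP and 8.0 kcal/mol at PBE0-D3(BJ)/def2-SVP. The blind forecast of 28.0 kcal/mol for the barrier in free energy (harmonic, 1 M) above the reactant at its lowest located minimum at PBE0-D3(BJ)/def2-SVP//B3LYP-D3(BJ)/def2-SVP in the gas phase lies 20.0 kcal/mol over the calculated value.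

How long are the breaking bonds when the system stands at the pass? On the methyl-bearing side, the path opens with a C4-N7 distance of 1.52 Å at the reactant end of the path and arrives at a C4-N7 distance of 1.81 Å at the transition state. The forecast of 2.15 Å for C4-N7 is 0.34 Å longer than the calculated value. On the opposite side of the bridge, the path opens with an N3-C2 distance of 1.51 Å at the reactant end of the path and arrives at an N3-C2 distance of 1.83 Å at the transition state. The forecast of 2.05 Å for N3-C2 is 0.22 Å longer than the calculated value. Set side by side, C4-N7 at the transition state, 1.81 Å, and N3-C2, 1.83 Å, are about the same.

What do the electrons show at that point? Charges are IAO charges and bond orders are Wiberg bond orders in the IAO basis, at B3LYP-D3(BJ)/def2-SVP. The two breaking bonds carry a bond order of 0.57 for C4-N7 at the transition state and a bond order of 0.58 for N3-C2. The bonds of the ring carry a bond order of 1.24 for C4-N8, a bond order of 1.24 for C2-C6 and a bond order of 1.59 for C6-N8. Within the departing bridge stands a bond order of 2.33 for N7-N3.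

What do the two leaving nitrogens carry? The path opens with -0.11 e on N7 at the reactant end of the path and arrives at -0.07 e on N7 at the transition state. On the neighbouring nitrogen the same stretch runs from -0.10 e on N3 at the reactant end of the path to -0.06 e on N3 at the transition state.

What kind of passage is this, and where on the path does the transition state stand? The path has a single stage, and along the path N3-C2 and C4-N7 change together. N3-C2 and C4-N7 are about equally far along at the transition state. The two breaking bonds have made 38% of their change in bond order on average at the transition state. The blind forecast that the transition state would be central does not hold: this is an early transition state. For steps of this kind the more reliable ωB97M-V/def2-TZVP puts the reaction energy about 11 kcal/mol lower than PBE0-D3(BJ)/def2-SVP does, which would make it about -50 kcal/mol in free energy for this step.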